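What happens at the atoms when this azimine and this alkene join into one molecule?

Start from the drawing: `C/[N:6]=[N+:1](\C)[N-:4]C(=O)C(F)(F)F.C/[CH:5]=[CH:3]/CC#N>>C[N:6]1[N:1](C)[N:4](C(=O)C(F)(F)F)[C@H:3](CC#N)[C@H:5]1C`. As drawn, from left to right, this step is a 1,3-dipolar cycloaddition of an azimine to an alkene.

Read the azimine from end to end, along its three nitrogens: N6, N1, N4. N6 carries a methyl group and is joined to N1 by a double bond. N1 carries another methyl group and the formal positive charge. N4 holds the formal negative charge and carries a trifluoroacetyl group, with the carbonyl carbon of that group standing directly on N4. The partner is an alkene drawn trans across its double bond, C5-C3. C5 carries a methyl group. C3 carries a cyanomethyl group, in which a methylene links the cyano group to the alkene carbon.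

The reacting ends of the azimine are N6 and N4, and the alkene offers C5 and C3. The product side holds one molecule, built on a saturated ring of five atoms: three nitrogens in a row, closed by two carbons. Two bonds are new there: N6-C5 forms, and N4-C3 forms. N6-N1 drops to a single bond, and C5-C3 drops to a single bond. The product is drawn with neutral atoms at N1 and N4, the two formal charges of the azimine being gone. C3 and C5 are drawn as stereocentres, each with a defined configuration.

Throughout this class two molecules become one; both reaction energies are differences between the separate, relaxed molecules of the two sides, product side less reactant side; a single level serves throughout, B3LYP-D3(BJ)/def2-SVP in the gas phase, for geometries and harmonic frequencies too. This step has an electronic reaction energy of -49.3 kcal/mol; with zero-point energy it stands at -44.4 kcal/mol: a correction of +4.9 kcal/mol. Joining two molecules into one turns part of their free motion into vibrations; each vibration holds zero-point energy even at absolute zero, and the product side carries more of that energy. Class aside, over 22,029 computed steps in which two molecules become one, none larger than 28 non-hydrogen atoms, the median of the corrections is +4.5 kcal/mol and four in five fall between +3.4 kcal/mol and +5.6 kcal/mol; for a step whose class is not counted, that gives: electronic reaction energy plus 4.5 kcal/mol, margin 1.1 kcal/mol. That margin comes from the classes counted, most of them cycloadditions, and holds less often outside them. Counting this class alone, 232 steps give a median correction of +4.6 kcal/mol, four in five between +4.2 kcal/mol and +5.1 kcal/mol; the step told here stands inside that range. With the class known, add 4.6 kcal/mol to a further step's electronic reaction energy to get the one with zero-point energy, with a margin of 0.5 kcal/mol, as far as that range reaches from the median; both margins are on the correction between the two kinds of energy, neither on the level's own error. Here the rule by the count of molecules yields -44.8 kcal/mol and the calculation -44.4 kcal/mol: a gap of 0.4 kcal/mol, inside that rule's margin of 1.1 kcal/mol. The class's rule, worked likewise: -49.3 kcal/mol plus 4.6 kcal/mol gives -44.7 kcal/mol, 0.3 kcal/mol from the computed -44.4 kcal/mol, inside the class's margin of 0.5 kcal/mol; of the two the class's rule lands nearer.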